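How does a methyl group travel from one carbon to another across a chain of heteroatoms in a single elementary event? The reactant `C=[C:7](/[N:1]=[O+:9]\[CH2-:4])[CH3:5]` carries the methyl carbon C5 on C7, and C7 is joined through N1 and O9 to the terminal methylene carbon C4, which is drawn with a formal negative charge next to a formally positive O9. In the product `C=[C:7]=[N:1][O:9][CH2:4][CH3:5]` the methyl carbon sits on C4 as part of an ethoxy group, and C7 has become the middle atom of a cumulated chain. Two events are therefore required: C4-C5 forms and C5-C7 breaks. In the drawn structures N1-C7 rises to a double bond and N1-O9 drops to a single bond as the methyl group leaves. The atoms C4, O9, N1, C7 and C5 are linked in sequence, so the reacting atoms form a ring of five atoms at the transition state, with C5 held between its old and its new partner.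

Where does C5 stand between C7 and C4 at the saddle point? The optimised structure answers with distances: C4-C5 at the transition state, 1.99 Å, is longer than C5-C7, 1.87 Å. For reference, the path starts with C5-C7 at 1.53 Å at the reactant end of the path and ends with C4-C5 at 1.52 Å at the product end of the path.

Distances to two different partners do not by themselves tell how far each bond has changed, and a bond-order measure is needed; by bond order is meant the Wiberg bond order in the IAO basis, by charge the IAO charge, at B3LYP-D3(BJ)/def2-SVP. On this measure the saddle point has C4-C5 with a bond order of 0.51 at the transition state and C5-C7 with a bond order of 0.55. How do the two events compare in progress? C4-C5 stands at 48% of its change in bond order, and C5-C7 stands at 45% of its change in bond order. In the calculation, C4-C5 and C5-C7 are about equally far along at the transition state. The computed path supplies a synchronicity of 0.96 at the transition state, and this is a central transition state.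

Does the migrating carbon take charge with it? The analysis assigns a charge of -0.41 e on C5 at the reactant end of the path and then a charge of -0.43 e on C5 at the transition state. The receiving carbon begins with a charge of -0.13 e on C4 at the reactant end of the path and reaches a charge of -0.03 e on C4 at the transition state.

What remains is the energy, and a convention is stated beforehand: unless something else is named, an energy here is an electronic energy at ωB97M-V/def2-TZVP on geometries from B3LYP-D3(BJ)/def2-SVP in the gas phase, and a barrier is counted from the minimum at the reactant end of the path. How high is the pass? The methyl shift has a barrier in electronic energy above the minimum at the reactant end of the path at ωB97M-V/def2-TZVP//B3LYP-D3(BJ)/def2-SVP in the gas phase that comes to 29.3 kcal/mol. Where does the step end? The ethoxy product is reached with a reaction energy in electronic energy between the minima at the two ends of the path at ωB97M-V/def2-TZVP//B3LYP-D3(BJ)/def2-SVP in the gas phase that comes to -37.7 kcal/mol.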